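The forecaster thought straight away of the two carbons on either side of the positive nitrogen as unlike ends. We put the step on the board and read it slowly: `C/[N+:5]([CH2-:8])=[CH:2]/[C:9](C)=O.C/[CH:6]=[CH:7]/C>>C[N:5]1[CH2:8][C@H:7](C)[C@@H:6](C)[C@H:2]1[C:9](C)=O`. As drawn, from left to right, this step is a 1,3-dipolar cycloaddition of an azomethine ylide to an alkene. Partner A is `[CH2-:8]/[N+:5](C)=[CH:2]\[C:9](C)=O`, which bears C2, N5, C8 and C9, and partner B is `C/[CH:6]=[CH:7]/C`, which bears C6 and C7.

Let us walk around the drawing. On partner A, C8 is a bare methylene end attached to N5. C2 stands on the other side of N5 and carries the acetyl group, whose carbonyl carbon is C9. N5 also bears a methyl group. On partner B, C6 and C7 each carry one methyl group. The two bonds that must form are C2-C6 and C8-C7. The product as drawn holds a five-membered ring with the nitrogen in it.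

Now we retell the forecaster's reasoning from those features. The forecaster reasoned that C8 would carry the bulk of the electron density of the ylide, which is probably mistaken, as the negative charge in such an ylide lies mainly on C2 and its acetyl group. It reasoned that the acetyl group would pull charge away from C2. It expected C2 to have to slide past the methyl group on C6 as well. With no activating group on the alkene, partner A should act as the electron-rich partner. The end richer in electrons, which the forecaster took to be C8, should then lead, so C8-C7 should be clearly shorter than C2-C6 at the transition state. The forecaster expected both bonds to be plainly in the forming range, each with its own guessed length. The forecaster reasoned that turning two pi bonds into two sigma bonds and a ring would be strongly exothermic, so the transition state should come early. Loss of conjugation in the ylide should push the barrier up, while the driving force of ring formation should hold it down. The forecaster concluded with one figure for the barrier from the complex of the two partners and with an early transition state.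

Now we turn to the calculation and take the path as a whole. The path runs in one stage, and at the saddle point on it the carbonyl of the acetyl group is s-cis to the reacting C2-N5 double bond. Start at the methylene end, where the optimised structure has C8-C7 at 2.09 Å at the transition state. The forecast of 2.18 Å for C8-C7 was 0.09 Å too long, which counts as a hit. Across the ring-to-be, at the acetyl end, the same structure has C2-C6 at 2.72 Å. The forecast of 2.40 Å for C2-C6 was 0.32 Å too short. Side by side on the board, C8-C7 at the transition state, 2.09 Å, is shorter than C2-C6, 2.72 Å. For scale, we write the same two bonds in the product, with C8-C7 at 1.53 Å at the product end of the path and C2-C6 at 1.56 Å.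

We need a second ruler now. Charges are IAO charges and bond orders are Wiberg bond orders in the IAO basis, at B3LYP-D3(BJ)/def2-SVP. How far have the two new bonds come by the saddle point? We read a C8-C7 bond order of 0.43 at the transition state and a C2-C6 bond order of 0.21. C8-C7 has made 43% of its change in bond order, and C2-C6 has made 21% of its change in bond order. The two forming bonds have made 32% of their change in bond order on average. On the position of the saddle point along the path, the blind forecast that the transition state would be early holds: the saddle point is early. For the two bonds compared, at the transition state, C8-C7 is further along than C2-C6. The saddle point also carries a C6-C7 bond order of 1.50 at the transition state, a C2-C9 bond order of 1.22 and a C8-N5 bond order of 1.31.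

That leaves the energies, and we fix the convention on the board before any of them. Energies are given in electronic energy at ωB97M-V/def2-TZVP//B3LYP-D3(BJ)/def2-SVP in the gas phase and a barrier is counted from the complex of the two partners, unless something else is named. For the whole step the calculation gives a reaction energy that comes to -47.1 kcal/mol in electronic energy between the minima at the two ends of the path at ωB97M-V/def2-TZVP//B3LYP-D3(BJ)/def2-SVP in the gas phase. Next we pull the saddle point into its two partners and ask what each one pays and what they get back. The electronic distortion energy of partner A at B3LYP-D3(BJ)/def2-SVP in the gas phase, 11.7 kcal/mol, and that of partner B, 11.5 kcal/mol, are about the same. Against that stands an electronic interaction energy of -19.7 kcal/mol between the two distorted partners at the transition state at B3LYP-D3(BJ)/def2-SVP in the gas phase. How high is the climb from the complex of the two partners? Level after level on the same structures (the saddle point and the minima on both sides, from B3LYP-D3(BJ)/def2-SVP), the barrier in electronic energy above the complex of the two partners in the gas phase reads 10.1 kcal/mol at B3LYP-D3(BJ)/def2-SVP, 13.4 kcal/mol at B3LYP/6-31G(d), 14.1 kcal/mol at M06-2X/def2-TZVP, 10.4 kcal/mol at PBE0-D3(BJ)/def2-TZVP and 14.0 kcal/mol at ωB97M-V/def2-TZVP. The blind forecast of 13.0 kcal/mol for the barrier in electronic energy above the complex of the two partners at ωB97M-V/def2-TZVP//B3LYP-D3(BJ)/def2-SVP in the gas phase was 1.0 kcal/mol too low, which counts as a hit.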